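I start with what is drawn. The reactant is `C[O:5][C@@H:6]1[C@H](CO)[CH2:2]1`, a ring of three carbons. C6 carries the methoxy oxygen O5 and the hydrogen H6. C2 is the ring methylene. The third ring carbon carries the hydroxymethyl group and is joined to both C6 and C2. The product is `C[O+:5]=[C-:6][C@H](CO)[CH3:2]`, an open chain. There C6 has two neighbours, O5 and the carbon with the hydroxymethyl group, and it is drawn with a negative formal charge next to a positive O5.

Now the bonds. C6-C2 breaks, so the ring opens. C6-H6 breaks. C2-H6 forms, so C2 ends as a methyl group. O5-C6 rises to a double bond as drawn. The reacting atoms C6, C2 and H6 make a ring of three atoms at the transition state.

What would one expect from this alone? The forecaster reasoned that making a divalent carbon should cost more than the ring opening gives back. It reasoned that the reverse closure should need a barrier of its own, so the forward barrier was expected to lie above the reaction energy. The forecaster argued that the transition state should therefore look like the open chain and be late. The forecaster pictured the ring bond stretching to begin with, then H6 leaving C6, and it thought that H6 would settle on C2 only afterwards. The forecaster concluded that the path would show two stages, a ring opening and then a hydrogen shift, over one saddle.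

I commit to the conventions and then walk the path. For the energies, unless something else is named, an energy here is an electronic energy at B3LYP-D3(BJ)/def2-SVP in the gas phase, and a barrier is counted from the minimum at the reactant end of the path. For the bonds, bond orders are Wiberg bond orders in the IAO basis.

Where is the top? I look at H6 between its two carbons, and at the ring bond. 39% into the stretch of the path in which the bonds change, the electronic energy at B3LYP-D3(BJ)/def2-SVP in the gas phase stands at 60.3 kcal/mol above the minimum at the reactant end of the path; C2-H6 is 1.38 Å long (bond order 0.39), C6-H6 is 1.31 Å long (0.53), C6-C2 is 1.94 Å long (0.53). On the location of that top, the transition state comes at 39% of the stretch of the path in which the bonds change. On its character, the blind forecast that the transition state would be late does not hold: judged by how far the bond changes have come, the transition state is central.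

How high is it? The calculation gives a barrier of 60.3 kcal/mol in electronic energy above the minimum at the reactant end of the path at B3LYP-D3(BJ)/def2-SVP in the gas phase. On the same geometry the calculation gives a barrier of 60.1 kcal/mol in electronic energy above the minimum at the reactant end of the path at ωB97M-V/def2-TZVP//B3LYP-D3(BJ)/def2-SVP in the gas phase. On the height, the blind forecast of 58.0 kcal/mol for the barrier in electronic energy above the minimum at the reactant end of the path at B3LYP-D3(BJ)/def2-SVP in the gas phase came out 2.3 kcal/mol too low.

Next question: where on the path does each of the three bonds reach its midpoint? For the ring bond, C6-C2 is half changed at 41% of the stretch of the path in which the bonds change. For the two bonds to hydrogen, C6-H6 is half changed at 42% of that stretch, and C2-H6 is half changed at 43% of that stretch. On the sequence, the blind forecast that C6-H6 would change before C2-H6 along the path stays open: the calculation does not settle it. On the number of phases, the forecast that the path would run in two stages does not hold: the path has a single stage.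

I move on to the product end. What to check there: where H6 stands relative to C2 and C6, what separates the two former ring carbons, and where the energy stands. 97% into the stretch of the path in which the bonds change, the electronic energy at B3LYP-D3(BJ)/def2-SVP in the gas phase stands at 42.5 kcal/mol above the minimum at the reactant end of the path; C2-H6 is 1.11 Å long (bond order 0.92), C6-H6 is 2.12 Å long (0.04), C6-C2 is 2.23 Å long (0.10).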